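The forecaster saw the drawn molecules and the bonds that change, and no number from the calculation. The reaction as drawn runs `O=c1o[c:3](-c2ccccc2)[cH:4][cH:6][cH:8]1.CS[C:2]#[CH:1]>>CS[C:2]1=[CH:1][C@H:8]2C(=O)O[C@:3]1(c1ccccc1)[CH:4]=[CH:6]2`. The step drawn here, read from left to right, is a Diels-Alder reaction of a 2-pyrone with an alkyne. Partner A is `O=c1[cH:8][cH:6][cH:4][c:3](-c2ccccc2)o1`, which bears C3, C4, C6 and C8, and partner B is `[CH:1]#[C:2]SC`, which bears C1 and C2.

The ring of partner A holds six atoms, five carbons and one oxygen. C3 carries the phenyl group and sits next to the ring oxygen, C8 sits next to the carbonyl carbon, and the methylthio group stands on C2. Two bonds form, C8-C1 and C3-C2. In the product the ester group bridges C3 and C8, C6-C4 rises to a double bond, C8-C6 and C4-C3 drop to a single bond, and C1-C2 ends as a double bond.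

The forecaster reasoned that partner A would sacrifice the special stability of its ring. It reasoned as well that the linear alkyne would have to bend on the way in. Both costs were expected to show up in the barrier above the complex of the two partners. The forecaster thought partner A would be electron-poor, with the ester oxygen and the carbonyl group drawing density from the ring. It argued that the methylthio group would push electrons into the alkyne and raise its occupied orbital, and that the terminal C1 would carry the larger coefficient of that orbital. The forecaster mistook C8 for the end of the diene with the larger coefficient of the accepting orbital, which in such a pyrone is C3, and so took C8 paired with C1 to be the favoured match. The forecaster expected C3-C2 to stay long, since it would join two substituted carbons with, on that premise, weaker orbital matching. The forecaster pictured a transition state in the middle of the path, with both new bonds still stretched and the ring only partly distorted.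

The calculation locates a saddle point with a single imaginary frequency of 469i cm-1, and along the path the bonds change in one stage. The optimised structure has C8-C1 measuring 2.08 Å at the transition state, and the forecast of 2.10 Å for C8-C1 came out 0.02 Å too long, which counts as a hit. For the other new bond the structure has C3-C2 measuring 2.41 Å, and the forecast of 2.35 Å for C3-C2 came out 0.06 Å too short, which counts as a hit. The finished bonds come out as C8-C1 measuring 1.53 Å at the product end of the path and C3-C2 measuring 1.55 Å. Of the stretching of the two forming bonds in the imaginary mode, C8-C1 makes up 65%, and of the stretching of the two forming bonds in the imaginary mode, C3-C2 makes up 35%.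

How far have the bonds come at the saddle point? Charges are IAO charges and bond orders are Wiberg bond orders in the IAO basis, at B3LYP-D3(BJ)/def2-SVP. The new bonds carry a bond order of 0.40 for C8-C1 at the transition state and a bond order of 0.25 for C3-C2. Around the old ring the structure has a bond order of 1.48 for C6-C4, a bond order of 1.33 for C8-C6 and a bond order of 1.34 for C4-C3. The alkyne carbons stand at a bond order of 2.32 for C1-C2. Counted as progress, C8-C1 has covered 41% of the way to its product bond order, and C3-C2 has covered 26% of the way to its product bond order. The two forming bonds have made 34% of their change in bond order on average. The blind forecast that the transition state would be central does not hold: this is an early transition state.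

Now for what the step costs. Unless something else is named, an energy here is an electronic energy at ωB97M-V/def2-TZVP on geometries from B3LYP-D3(BJ)/def2-SVP in the gas phase, and a barrier is counted from the complex of the two partners. The gap from the HOMO of partner B to the LUMO of partner A at B3LYP-D3(BJ)/def2-SVP, 4.0 eV, is smaller than the gap from the HOMO of partner A to the LUMO of partner B at B3LYP-D3(BJ)/def2-SVP, 6.1 eV. Between the partners, partner A has given up 0.06 e of charge at the transition state, and partner B has taken up 0.06 e of charge at the transition state. Getting partner A into its saddle-point shape takes an electronic distortion energy of partner A of 16.9 kcal/mol at B3LYP-D3(BJ)/def2-SVP in the gas phase. Partner B needs an electronic distortion energy of partner B of 15.3 kcal/mol at B3LYP-D3(BJ)/def2-SVP in the gas phase. Against these stands an electronic interaction energy of -16.4 kcal/mol between the two distorted partners at the transition state at B3LYP-D3(BJ)/def2-SVP in the gas phase. The step as a whole comes with a reaction energy of -30.6 kcal/mol in electronic energy between the minima at the two ends of the path at ωB97M-V/def2-TZVP//B3LYP-D3(BJ)/def2-SVP in the gas phase.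

What remains is the height of the climb itself. With the saddle point and the minima on both sides kept as optimised at B3LYP-D3(BJ)/def2-SVP, the barrier in electronic energy above the complex of the two partners in the gas phase comes to 25.2 kcal/mol at B3LYP-D3(BJ)/def2-SVP, 26.7 kcal/mol at B3LYP-D3(BJ)/def2-TZVP, 22.9 kcal/mol at PBE0-D3(BJ)/def2-TZVP, 29.0 kcal/mol at ωB97X-D/def2-SVP and 28.0 kcal/mol at ωB97M-V/def2-TZVP. The blind forecast of 24.0 kcal/mol for the barrier in electronic energy above the complex of the two partners at ωB97M-V/def2-TZVP//B3LYP-D3(BJ)/def2-SVP in the gas phase came out 4.0 kcal/mol too low.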